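`[H]/N=[C:8](\C)[CH2:5][CH:4](O)[OH:2]`

Read off the drawing, C4 carries two hydroxyl groups and one hydrogen, and the neighbouring C5 is a methylene carbon that links C4 to C8, the carbon of an imine that also carries a methyl group: `[H]/N=[C:8](\C)[CH2:5][CH:4](O)[OH:2]>>O[CH:4]=[CH2:5].[H]/N=[C:8](\C)[OH:2]`. In this step, as in every member of its class, a carbon-oxygen bond forms, a carbon-carbon bond breaks, a carbon-oxygen bond breaks and a carbon-carbon single bond becomes a double bond; the members are steps that start from one molecule, all from two public data sets and recomputed here. In the steps of one class the same bonds change and the same ones share an atom; the members have at most 10 non-hydrogen atoms. The reactant is an open chain, neutral as drawn, with a geminal diol at C4 and an imine at C8. The imine nitrogen bears one hydrogen. The labels mark one of the two hydroxyl groups on C4 as the reacting one: the group with O2, which carries a hydrogen. C8-O2 forms, C5-C8 breaks, C4-O2 breaks and C4-C5 rises to a double bond. At the saddle point C8, O2, C4 and C5 form a ring of four atoms. One molecule gives two. The first is vinyl alcohol, `[CH2:5]=[CH:4]O`, in which C4 now bears the other hydroxyl group, one hydrogen and the new double bond to C5, and C5 bears two hydrogens. The second is acetimidic acid, `[H]/N=[C:8](\C)[OH:2]`, in which C8 now bears O2 with its hydrogen, the methyl group and the imine nitrogen. The two barriers are taken from the minimum at the reactant end of the path; one level serves throughout, B3LYP-D3(BJ)/def2-SVP, for geometries and harmonic frequencies too; free energies are for an ideal gas at 1 atm, 298.15 K; in this class one molecule passes through the saddle point. To reach a free energy of activation the electronic barrier is corrected for zero-point energy, for thermal enthalpy and, through minus the temperature times its change, for entropy. For this step the calculation gives 79.9 kcal/mol in electronic energy and 77.3 kcal/mol in free energy: its correction is -2.6 kcal/mol. Four in five of 325 counted steps of the class show a correction from -4.6 kcal/mol to -1.5 kcal/mol, median -2.8 kcal/mol; this step's correction lies inside that range. A margin of 1.8 kcal/mol around the electronic barrier less 2.8 kcal/mol took in at least four in five of these steps: keep it for a further step. On this step the rule predicts 77.1 kcal/mol, the calculation finds 77.3 kcal/mol, 0.2 kcal/mol away, inside the margin.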